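Looking at `[N:3](=[CH:9]/[CH2-:2])/[N+:1](=[CH2:8])[CH3:4]` next to `[N:3](=[CH:9]/[CH2:2][CH3:4])/[N:1]=[CH2:8]`, the forecaster thought at once of a methyl group that moves within one molecule. Let us put that on the board. The methyl carbon C4 is bonded to N1, which is drawn with the positive charge and also carries the methylene C8. The negative charge is drawn on C2, and C2 is joined to C9, C9 to N3, N3 to N1. In the product C4 is bonded to C2 and both formal charges are gone. C2-C4 forms and C4-N1 breaks.

Now the reasoning from the structures alone. The forecaster pictured a substitution at C4 in which C2 would attack from one side while N1 would leave on the other. It reasoned that the negative charge would be spread from C2 over C9 and N3, and that this should make C2 a weaker attacker and add something to the barrier. The forecaster judged N1 to be a willing leaving partner, since its departure would cancel both charges at once. It expected the main cost to be geometric: the forecaster argued that a methyl transfer would want attacker, carbon and leaving atom in a line, and that the short chain through C9, N3 and N1 could not offer this. The forecaster assumed that the cancelling of the charges would make the step release a good deal of energy, which it thought would ease the climb. Weighing the two against each other, the forecaster concluded that the transition state would be central. Both changing bonds should then be stretched there, and it guessed that C2-C4 would be the longer of the pair.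

We turn to the calculation, and we begin with the geometry around C4. At the start we have C4-N1 measuring 1.49 Å at the reactant end of the path. The optimised saddle point has C4-N1 measuring 2.13 Å at the transition state. For this bond, the forecast of 1.85 Å for C4-N1 is 0.28 Å shorter than the calculated value. On the other side of the methyl carbon the same structure shows C2-C4 measuring 2.40 Å, and the end of the journey is C2-C4 measuring 1.54 Å at the product end of the path. The blind forecast of 2.15 Å for C2-C4 at the transition state is 0.25 Å shorter than the calculated value.

How far have the two bonds come in electronic terms? A word on definitions: charges are IAO charges and bond orders are Wiberg bond orders in the IAO basis, at B3LYP-D3(BJ)/def2-SVP. The saddle point has C2-C4 with a bond order of 0.40 at the transition state and C4-N1 with a bond order of 0.40. Counted against its whole change, C2-C4 stands at 39% of its change in bond order, whereas C4-N1 stands at 58% of its change in bond order. In the mean, the two forming and breaking bonds have made 48% of their change in bond order on average. As to where the saddle point lies along the way, the blind forecast that the transition state would be central holds: the saddle point is central.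

That leaves the height of the climb. Our convention is this: unless something else is named, an energy here is an electronic energy at ωB97M-V/def2-TZVP on geometries from B3LYP-D3(BJ)/def2-SVP in the gas phase, and a barrier is counted from the minimum at the reactant end of the path. Between the ends of the path we find a -33.5 kcal/mol reaction energy in electronic energy between the minima at the two ends of the path at ωB97M-V/def2-TZVP//B3LYP-D3(BJ)/def2-SVP in the gas phase. For the methyl transfer itself the calculation gives a 43.6 kcal/mol barrier in electronic energy above the minimum at the reactant end of the path at ωB97M-V/def2-TZVP//B3LYP-D3(BJ)/def2-SVP in the gas phase. On the height, then, the blind forecast of 31.0 kcal/mol for the barrier in electronic energy above the minimum at the reactant end of the path at ωB97M-V/def2-TZVP//B3LYP-D3(BJ)/def2-SVP in the gas phase lies 12.6 kcal/mol under the calculated value.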